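`C[C:8](N)([C:7](N)=[CH2:3])[NH2:9]`

Which bonds have to be made and broken among C8, C7, C3 and N9? Here is the step as drawn: `C[C:8](N)([C:7](N)=[CH2:3])[NH2:9]>>C[C:8]1(N)[CH2:3][C:7]1(N)[NH2:9]`. A carbon-carbon bond forms, a carbon-nitrogen bond forms, a carbon-nitrogen bond breaks and a carbon-carbon double bond becomes a single bond: this step and the other members of its class, steps that start from one molecule, taken from two public data sets and computed anew, share this pattern of bonds. Membership goes by the changing bonds and by which of them share an atom, not by what else the molecule bears; the largest member has 10 non-hydrogen atoms.

What do you have at the start? You have one open-chain molecule with a double bond between C7 and C3. C3 is a methylene end. C7 carries one amino group and is joined to C8. C8 is a saturated carbon that bears a methyl group and two amino groups, and N9 belongs to one of those two. Which carbon holds N9 in the product? It is C7: C8-N9 breaks and C7-N9 forms. And what happens at C3? In the same step, C8-C3 forms and C7-C3 drops to a single bond. At the saddle point, the reacting atoms form a ring of four atoms.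

What do you get? The product is a cyclopropane, with C3, C7 and C8 as its three ring atoms. C7 bears two amino groups, C8 bears one amino group and the methyl group, and C3 is the methylene of the ring.

The two barriers are taken from the minimum at the reactant end of the path; one level serves throughout, B3LYP-D3(BJ)/def2-SVP in the gas phase, for geometries and harmonic frequencies too; in this class one molecule passes through the saddle point. The zero-point energy is the vibrational energy left at absolute zero; the saddle point's share less the starting point's is added to the electronic barrier. This step's barrier goes from 68.6 kcal/mol in electronic energy to 64.8 kcal/mol with zero-point energy: by -3.8 kcal/mol. 180 of this class's steps give a median correction of -2.0 kcal/mol; their middle four fifths span -3.8 kcal/mol to -1.2 kcal/mol; the step told here lies at the lower end of that range. A margin of 1.8 kcal/mol around the electronic barrier less 2.0 kcal/mol took in at least four in five of these steps: keep it for a further step. Checked on this step itself: 66.6 kcal/mol from the rule, 64.8 kcal/mol from the calculation, a distance of 1.8 kcal/mol, inside the margin.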